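`CO/[CH:1]=[CH:9]/[CH:7]=[CH2:2].C1CC1[CH:3]=[S:5]`

One group changes between the two reactions: the substituent on C3 of the sulfur partner is cyclopropyl in one member and methoxymethyl in the other. The cyclopropyl reaction is drawn as `CO/[CH:1]=[CH:9]/[CH:7]=[CH2:2].C1CC1[CH:3]=[S:5]>>CO[C@H:1]1[CH:9]=[CH:7][CH2:2][S:5][C@H:3]1C1CC1`. The methoxymethyl member replaces that partner by `COCC=S`, and the diene `C=C/C=C/OC` serves in both.

Where does the change sit relative to the reacting atoms? Read off the drawing, C1-C3 forms and C2-S5 forms, closing a six-membered ring. C3-S5 drops to a single bond, C1-C9 and C7-C2 each drop to a single bond, and C9-C7 rises to a double bond. C3 gains a bond, and the varied group stands directly on it. Two questions are open: what does this group do to the barrier, and what does each transition state look like?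

The barrier comes before the structures. For all energies here, the level is ωB97M-V/def2-TZVP//B3LYP-D3(BJ)/def2-SVP in the gas phase, the energies are given in electronic energy and a barrier is counted from the separated molecules, unless something else is named. In the calculation, from the methoxymethyl member to the cyclopropyl member the barrier in electronic energy above the separated molecules at ωB97M-V/def2-TZVP//B3LYP-D3(BJ)/def2-SVP in the gas phase goes up by 3.7 kcal/mol, from 9.1 kcal/mol to 12.8 kcal/mol.

Now the transition states, beginning with C1-C3, the new bond at the carbon that carries the group, and its partner C2-S5. How far have these two bonds come in each member? Here by bond order is meant the Wiberg bond order in the IAO basis, by charge the IAO charge, at B3LYP-D3(BJ)/def2-SVP. For the pair of forming bonds, the mean share of their change in bond order that the two forming bonds have made at the transition state of the cyclopropyl member, 40%, is larger than that at the transition state of the methoxymethyl member, 31%. Each member's position on the path can be stated separately. The transition state of the methoxymethyl member is early, while the transition state of the cyclopropyl member is central.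

What charge sits on C3 itself, the atom bearing the changed group? At this carbon, the charge on C3 at the transition state of the cyclopropyl member, -0.24 e, is more positive than that at the transition state of the methoxymethyl member, -0.28 e.

And the other reacting atoms, and how evenly do the two new bonds develop? The two members are about the same in the charge on C1, the charge on C2, the charge on S5 and the synchronicity, all at the transition state.

Where does each step end? The cyclopropyl member closes to `CO[C@H:1]1[CH:9]=[CH:7][CH2:2][S:5][C@H:3]1C1CC1`, and the methoxymethyl member closes to `COC[C@H:3]1[S:5][CH2:2][CH:7]=[CH:9][C@H:1]1OC`. Each ring holds S5 bonded to both C2 and C3. For these two products, the reaction energy in electronic energy between the separate, relaxed molecules of the two sides at ωB97M-V/def2-TZVP//B3LYP-D3(BJ)/def2-SVP in the gas phase for the methoxymethyl member, -39.9 kcal/mol, is lower than that for the cyclopropyl member, -35.1 kcal/mol.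

How much of the barrier difference hangs on the method? The geometry calculations carry energies of their own, and they can be set beside the figures above. The barrier in electronic energy above the separated molecules at B3LYP-D3(BJ)/def2-SVP in the gas phase for the cyclopropyl member, 7.1 kcal/mol, is higher than that for the methoxymethyl member, 2.3 kcal/mol.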